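Two bonds have to break in `c1cncc([C:10]2=[CH:5][C:7](=[O:1])[C:8](=[O:9])[O:2]2)c1>>c1cncc([C:10]([CH:5]=[C:7]=[O:1])=[O:2])c1.[C-:8]#[O+:9]`: O2-C8 and C8-C7. No bond forms as drawn. The step drawn here, read from left to right, is a loss of carbon monoxide from a furan-2,3-dione to an alpha-oxoketene. I start with the ring on the left. It has five atoms: O2, C8, C7, C5 and C10. C10 carries the pyridine ring, and that ring stays untouched as drawn. C5 carries one hydrogen. C7 has O1 on it as a carbonyl oxygen. C8 has O9 on it in the same way. So C8 is bonded to O2, to C7 and to O9. Once both ring bonds go, C8 leaves with O9 as carbon monoxide, `[C-]#[O+]`, and C8-O9 rises to a triple bond.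

What remains is an open chain, `[O:1]=[C:7]=[CH:5][C:10](=[O:2])c1cccnc1`. I read the drawn changes in it. C5-C10 drops to a single bond. C7-C5 rises to a double bond. O2-C10 rises to a double bond. O1 stays on C7. The pyridine ring stays on C10, and C10 now carries O2 as a carbonyl oxygen.

That gives me the structures. Now I need energies and bond orders, so I fix the terms. The level is B3LYP-D3(BJ)/def2-SVP in the gas phase and the energies are given in electronic energy, unless something else is named; a barrier is counted from the minimum at the reactant end of the path. By bond order is meant the Wiberg bond order in the IAO basis, by charge the IAO charge.

I look at C8 and its two ring bonds. At 2% of the stretch of the path in which the bonds change the electronic energy at B3LYP-D3(BJ)/def2-SVP in the gas phase is 5.3 kcal/mol above the minimum at the reactant end of the path, with O2-C8 at 1.48 Å (bond order 0.87), C8-C7 at 1.62 Å (0.84).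

Now the sequence. Do O2-C8 and C8-C7 break together or one after the other? Along the path O2-C8 changes before C8-C7. I pin that down bond by bond. O2-C8 is half changed at 26% of the stretch of the path in which the bonds change, and C8-C7 is half changed at 43% of that stretch. I note one thing about the shape of the change. Along the path the bonds change in one stage.

Where does the transition state lie? The transition state comes at 49% of the stretch of the path in which the bonds change. Judged by how far the bond changes have come, the transition state is late.

How high does it stand? The calculation gives a barrier of 27.8 kcal/mol in electronic energy above the minimum at the reactant end of the path at B3LYP-D3(BJ)/def2-SVP in the gas phase. Beside it I set a barrier of 27.5 kcal/mol in electronic energy above the minimum at the reactant end of the path at ωB97M-V/def2-TZVP//B3LYP-D3(BJ)/def2-SVP in the gas phase.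

Which of the two bonds at C8 has come further at that point? At the transition state, O2-C8 is further along than C8-C7. Back at C8, I read both bonds once more. At 49% of the stretch of the path in which the bonds change the electronic energy at B3LYP-D3(BJ)/def2-SVP in the gas phase is 27.8 kcal/mol above the minimum at the reactant end of the path, with O2-C8 at 2.07 Å (bond order 0.25), C8-C7 at 2.07 Å (0.37).

At 49% of that stretch the path is not yet at its end: the energy there lies 9.5 kcal/mol above the minimum at the product end of the path. The step as a whole has a reaction energy of 18.3 kcal/mol in electronic energy between the minima at the two ends of the path at B3LYP-D3(BJ)/def2-SVP in the gas phase.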